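`N#Cc1cccc([C@:6]2(c3ccccc3)[CH2:4][C:2](=O)[O:1]2)c1`

Start with the bonds at stake, C4-C2 and C6-O1, and read them in the reaction as drawn: `N#Cc1cccc([C@:6]2(c3ccccc3)[CH2:4][C:2](=O)[O:1]2)c1>>N#Cc1cccc([C:6](c2ccccc2)=[CH2:4])c1.O=[C:2]=[O:1]`. The step drawn here, read from left to right, is a loss of carbon dioxide from a beta-lactone ([2+2] cycloreversion to an alkene).

What do you have on the left? One molecule, built around a four-membered ring of C6, C4, C2 and O1. Walk round it. C4 is a methylene carbon, carrying two hydrogens and linking C6 to C2. C2 is a carbonyl carbon, with a double bond to an oxygen outside the ring and single bonds to C4 and O1. O1 is the ring oxygen, and it links C2 back to C6, so the ring contains an ester group.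

And what sits on C6? Two aryl groups: a plain phenyl ring and a phenyl ring with a cyano group meta to the point of attachment. With the two ring bonds, that gives C6 four different groups, so C6 is a stereocentre, drawn with one definite configuration. The cyano group stands well outside the bonds that change, and C4 and C2 carry no substituents beyond those already named.

Now, what happens to the ring? C4-C2 breaks, between the methylene carbon and the carbonyl carbon. C6-O1 breaks, on the opposite edge of the ring. The other two ring bonds remain, and each changes its character: C4-C6 rises to a double bond, and O1-C2 rises to a double bond. Notice that no two atoms become joined that were not joined on the left.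

What do you get on the right? Two molecules: an alkene, whose new double bond C4-C6 has a terminal methylene at C4 and both aryl groups on C6, now a stereocentre no more; and carbon dioxide, in which C2 bears O1 and the former carbonyl oxygen, each by a double bond.

Both barriers count from the reactant at its lowest located minimum, at B3LYP-D3(BJ)/def2-SVP, with geometries and harmonic frequencies of that level, as an ideal gas at 298.15 K and 1 atm; in this class one molecule passes through the saddle point. A Gibbs free energy of activation adds to the electronic barrier the changes in zero-point energy, thermal enthalpy and, times minus the temperature, entropy. A correction of -1.9 kcal/mol leads from 28.5 kcal/mol in electronic energy to 26.6 kcal/mol in free energy. By itself the entropy term is -0.1 kcal/mol: on one molecule's way to the saddle point, translation and nearly all rotation stay as they were. Over 170 counted reactions of the class: a median of -2.9 kcal/mol, -3.4 kcal/mol to -2.3 kcal/mol for four in five; here it lies over that range. Among these reactions a correction of -2.9 kcal/mol brought the electronic barrier to the one in free energy, within a margin of 0.6 kcal/mol, in at least four cases in five. For this reaction the median correction gives 25.6 kcal/mol, the computed barrier 26.6 kcal/mol: a gap of 1.0 kcal/mol, outside the margin. B3LYP-D3(BJ)/def2-SVP puts this step's electronic barrier too low: on the same geometries ωB97M-V/def2-TZVP gives 36.0 kcal/mol.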